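The four-carbon partner `[CH2:7]=[CH:2][C:8](=[CH2:4])Br` carries a bromine on its inner carbon C8, which lies between the methylene end C4 and the carbon C2; C2 in turn is joined to the other methylene end, C7. The second partner `COC[CH:9]=[O:1]` is an aldehyde whose carbonyl carbon C9 bears a methoxymethyl group and is doubly bonded to O1.

Which bonds must change? C4-C9 forms and C7-O1 forms, giving `COC[C@H:9]1[CH2:4][C:8](Br)=[CH:2][CH2:7][O:1]1`. The product holds a ring made of five carbons and one oxygen. C8-C2 rises to a double bond, while C4-C8 drops to a single bond, C2-C7 drops to a single bond and C9-O1 drops to a single bond. The bromine ends on the ring alkene.

How high would one guess the climb to be from the drawings alone? The forecaster reasoned that a carbonyl group is a reluctant two-atom partner beside an alkene, since its pi bond was thought to be strong and polarised. It reasoned that the methoxymethyl group would act mostly as a spectator. The forecaster judged that the bromine would neither speed nor retard the addition strongly. It therefore expected a high barrier for a thermal cycloaddition.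

And the energy released? The forecaster argued that giving up the strong carbonyl pi bond should leave a smaller release than an all-carbon case would have, though it expected the product to lie clearly below the reactants.

Energies now need a convention: what follows is electronic energy at ωB97M-V/def2-TZVP on geometries from B3LYP-D3(BJ)/def2-SVP in the gas phase wherever nothing else is named, with each barrier counted from the separated molecules.

For the endo saddle point, with its ring of six reacting atoms, the calculation finds a 20.9 kcal/mol barrier in electronic energy above the separated molecules at ωB97M-V/def2-TZVP//B3LYP-D3(BJ)/def2-SVP in the gas phase. The blind forecast of 27.0 kcal/mol for the barrier in electronic energy above the separated molecules at ωB97M-V/def2-TZVP//B3LYP-D3(BJ)/def2-SVP in the gas phase was 6.1 kcal/mol too high.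

Across the whole step the computed balance is a reaction energy of -30.5 kcal/mol in electronic energy between the separate, relaxed molecules of the two sides at ωB97M-V/def2-TZVP//B3LYP-D3(BJ)/def2-SVP in the gas phase. On that quantity, the blind forecast of -20.0 kcal/mol for the reaction energy in electronic energy between the separate, relaxed molecules of the two sides at ωB97M-V/def2-TZVP//B3LYP-D3(BJ)/def2-SVP in the gas phase was 10.5 kcal/mol too high.

From where else can the same saddle point be counted? The two partners form a complex, and from that starting point there is a 24.9 kcal/mol barrier in electronic energy above the complex of the two partners at ωB97M-V/def2-TZVP//B3LYP-D3(BJ)/def2-SVP in the gas phase.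

What do other levels make of the same geometries? Side by side, the barrier in electronic energy above the separated molecules in the gas phase, always with the saddle point and the minima on both sides as optimised at B3LYP-D3(BJ)/def2-SVP, comes to 15.3 kcal/mol at B3LYP-D3(BJ)/def2-SVP, 16.9 kcal/mol at M06-2X/6-31G(d), 20.6 kcal/mol at M06-2X/def2-TZVP and 20.9 kcal/mol at ωB97M-V/def2-TZVP.

What does a surrounding medium do? For the first model of acetonitrile, going from the gas phase to a conductor-like polarizable continuum model of acetonitrile at B3LYP-D3(BJ)/def2-SVP, in electronic energy, raises the barrier, counted from the separated molecules, by 2.5 kcal/mol. With the other model of that solvent, going from the gas phase to the SMD (solvation model based on density) continuum model of acetonitrile at B3LYP-D3(BJ)/def2-SVP, in electronic energy, raises the barrier, counted from the separated molecules, by 2.0 kcal/mol. For toluene, going from the gas phase to a conductor-like polarizable continuum model of toluene at B3LYP-D3(BJ)/def2-SVP, in electronic energy, raises the barrier, counted from the separated molecules, by 1.3 kcal/mol.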